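In `CC/[N:6]=[C:3](\C)[CH-:2][N+:8]#[C:7]c1cccc(C#N)c1>>CC[n:6]1[c:3](C)[cH:2][n:8][c:7]1-c1cccc(C#N)c1`, N6 carries an ethyl group and stands in a double bond to C3, and C3 carries a methyl group. C2 bears one hydrogen and the formal negative charge. It links C3 to N8, which bears the formal positive charge. N8 is triple-bonded to C7, and C7 carries a benzene ring with a cyano group in the meta position.

The step drawn here, read from left to right, is a ring closure of a C-imidoyl nitrile ylide to an imidazole.

The new bond is C7-N6, and it closes a ring through N6, C3, C2, N8 and C7. The drawn product carries no formal charges.

How high is the saddle point on the way to that ring? Several numbers answer this, all correct, and each depends on the kind of energy and on the starting point of the count. Energies are given in electronic energy at ωB97M-V/def2-TZVP//B3LYP-D3(BJ)/def2-SVP in the gas phase and a barrier is counted from the reactant at its lowest located minimum, unless something else is named. On that footing, the calculation places the step at a barrier of 3.1 kcal/mol at ωB97M-V/def2-TZVP//B3LYP-D3(BJ)/def2-SVP in the gas phase, in electronic energy, above the reactant at its lowest located minimum.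

What becomes of that figure as the kind of energy changes? Adding the zero-point energy brings a barrier of 3.0 kcal/mol at ωB97M-V/def2-TZVP//B3LYP-D3(BJ)/def2-SVP in the gas phase, in electronic energy with zero-point energy, above the reactant at its lowest located minimum. The next kind is enthalpy, with a barrier of 2.7 kcal/mol at ωB97M-V/def2-TZVP//B3LYP-D3(BJ)/def2-SVP in the gas phase, in enthalpy, above the reactant at its lowest located minimum.

What does free energy make of it? The free energy of activation is the Gibbs energy that separates the transition state from the reactant at a given temperature and pressure. The harmonic treatment comes to a barrier of 3.1 kcal/mol at ωB97M-V/def2-TZVP//B3LYP-D3(BJ)/def2-SVP in the gas phase, in free energy (harmonic, 1 atm), above the reactant at its lowest located minimum.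

Do the low modes and the standard state matter here? Treating the low modes after Grimme gives a barrier of 3.3 kcal/mol at ωB97M-V/def2-TZVP//B3LYP-D3(BJ)/def2-SVP in the gas phase, in free energy (low modes after Grimme, 1 atm), above the reactant at its lowest located minimum. With the other standard state, the harmonic treatment stands at a barrier of 3.1 kcal/mol at ωB97M-V/def2-TZVP//B3LYP-D3(BJ)/def2-SVP in the gas phase, in free energy (harmonic, 1 M), above the reactant at its lowest located minimum. The Grimme treatment then comes to a barrier of 3.3 kcal/mol at ωB97M-V/def2-TZVP//B3LYP-D3(BJ)/def2-SVP in the gas phase, in free energy (low modes after Grimme, 1 M), above the reactant at its lowest located minimum.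

From where does the count start? Every figure so far takes the reactant at its lowest located minimum as zero. The path of this step begins at a minimum of its own, and that point serves as a starting point too. Counting from it yields a barrier of 2.7 kcal/mol at ωB97M-V/def2-TZVP//B3LYP-D3(BJ)/def2-SVP in the gas phase, in electronic energy, above the minimum at the reactant end of the path.

Where does the step lead, once C7-N6 has closed?

The step has a -61.5 kcal/mol reaction energy at B3LYP-D3(BJ)/def2-SVP in the gas phase, in electronic energy, between the minima at the two ends of the path.

The step shows a -67.9 kcal/mol reaction energy at ωB97M-V/def2-TZVP//B3LYP-D3(BJ)/def2-SVP in the gas phase, in electronic energy, between the minima at the two ends of the path.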